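`[CuH:4]<-1(<-[P](C)(C)C)(<-[CH:2](CN2CCn3cc(c(C)c3C2=O)C(O[C@H](C(C)(C)C)C)=O)=[CH2:1]1)<-[P:5](C)(C)C`

You asked what this step does to the copper complex. Begin with what stays: the phosphorus ligands on Cu4 and the fused ring system with its ester appear on both sides, and neither takes part in the change. Here is the step: `[CuH:4]<-1(<-[P](C)(C)C)(<-[CH:2](CN2CCn3cc(c(C)c3C2=O)C(O[C@H](C(C)(C)C)C)=O)=[CH2:1]1)<-[P:5](C)(C)C>>[Cu:4](<-[P](C)(C)C)(<-[P:5](C)(C)C)[C@H:2](CN1CCn2c(C1=O)c(c(C(=O)O[C@@H](C)C(C)(C)C)c2)C)[CH3:1]`. As drawn, the step is an insertion of an alkene into a copper-hydrogen bond that leaves copper on the inner carbon. Now read what sits on the metal. In the starting complex Cu4 holds two trimethylphosphine ligands. Beside them are the hydride H4 and the terminal alkene C1-C2, held side-on. By the drawing, C1-H4 forms, and Cu4-H4 and Cu4-C1 break. In the final drawing C1 is a methyl group, and C2 carries that methyl, copper, and the methylene that leads to the ring nitrogen.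

Two questions remain open. Which carbon receives the hydrogen, and who decided that? The direction of addition was fixed by the drawing and not chosen by the calculation, and the direction with Cu4 on C1 is not covered here. Can the hydride reach another group of the molecule before the alkene? Whether the hydride would take another group of the molecule first was not examined. Next, the method behind the figures. The source of both geometries and energies is a neural network potential named OrbMol v2; OrbMol v2 was fitted to ωB97M-V/def2-TZVPD, and a small network trained at that level on similar steps corrected energies and geometries alike.

Follow the hydrogen first. Cu4-H4 is 1.59 Å in the starting form and 1.61 Å at the top of the barrier. At the top of the barrier C1-H4 is 1.67 Å, in the final form 1.09 Å. Now turn to the alkene carbons. At the top of the barrier Cu4-C1 measures 2.12 Å; it is 2.20 Å in the starting form and 2.92 Å in the final form. C2-C1 passes from 1.36 Å through 1.42 Å at the top of the barrier to 1.53 Å. Cu4-C2 is 2.03 Å in the final form. Check one phosphorus ligand as well. Cu4-P5 is 2.25 Å both at the top of the barrier and in the final form.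

Last come the energies. Barriers are counted from the first minimum, as gas-phase electronic energy. The path passes through a saddle point 10.2 kcal/mol above the start. The barrier rests on a single starting conformer. Counted from the start, the final form is 13.1 kcal/mol lower. Which electronic state was used? The complex was treated as a singlet at all three points. And what about the vibrations of the moving atom? Zero-point energy is not part of the electronic energies, and a hydrogen moves in this step.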